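At the reactant end of the path lies `[CH:1]1=[CH:3][C@H:6]2[CH:5]=[CH:8][C@@H:7]1[CH2:4][C@@H:9]2C1CCC1`, a bicyclic hydrocarbon with a cyclobutyl group on its saturated bridge. Its two bridgehead carbons, C6 and C7, are linked by three bridges of two atoms each: C3 and C1, C5 and C8, C9 and C4. Two of these bridges, C3-C1 and C8-C5, are drawn as double bonds. In the third, C9 carries the four-membered ring and C4 is a methylene group, with C6-C9 and C7-C4 tying that bridge to the bridgeheads. The reaction as drawn is `C1CC([C@@H:9]2[C@H:6]3[CH:3]=[CH:1][C@H:7]([CH:8]=[CH:5]3)[CH2:4]2)C1>>[cH:1]1[cH:3][cH:6][cH:5][cH:8][cH:7]1.C1CC([CH:9]=[CH2:4])C1`. As drawn, from left to right, this step is a retro-Diels-Alder loss of an alkene from a bicyclooctadiene to an arene.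

The drawing asks for two bonds to break, C6-C9 and C7-C4. The six carbons C1, C3, C5, C6, C7 and C8 remain as the ring of `[cH:1]1[cH:3][cH:6][cH:5][cH:8][cH:7]1`, in which C6-C3, C6-C5, C1-C7 and C7-C8 gain double-bond character. C9 and C4 leave with the cyclobutyl group as `[CH2:4]=[CH:9]C1CCC1`, and C4-C9 rises to a double bond. All of this can be read from the structures; how it runs along the path is open.

Energies are given in electronic energy at B3LYP-D3(BJ)/def2-SVP in the gas phase, unless something else is named, and a barrier is counted from the minimum at the reactant end of the path. The bond orders are of Wiberg's kind, in the IAO basis. What lengths and bond orders do C6-C9 and C7-C4 have at the opening of the stretch in which they change? 1% into the stretch of the path in which the bonds change, the electronic energy at B3LYP-D3(BJ)/def2-SVP in the gas phase stands at 5.7 kcal/mol above the minimum at the reactant end of the path; C6-C9 is 1.73 Å long (bond order 0.87), C7-C4 is 1.64 Å long (0.92).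

How many stages does the path have? The path runs in one stage.

Where on the path does the transition state lie? The transition state comes at 44% of the stretch of the path in which the bonds change. Judged by how far the bond changes have come, the transition state is central.

How high is it? The calculation finds a barrier of 27.7 kcal/mol in electronic energy above the minimum at the reactant end of the path at B3LYP-D3(BJ)/def2-SVP in the gas phase. Beside it stands a barrier of 34.7 kcal/mol in electronic energy above the minimum at the reactant end of the path at ωB97M-V/def2-TZVP//B3LYP-D3(BJ)/def2-SVP in the gas phase.

Each of the two breaking bonds joins the saturated bridge to a bridgehead: C6-C9 at one side of the bicycle, C7-C4 at the other. Do the two bonds change together or one after the other? C6-C9 is half changed at 43% of the stretch of the path in which the bonds change, and C7-C4 is half changed at 46% of that stretch.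

What has become of C6-C9 and C7-C4 past the transition state? 77% into the stretch of the path in which the bonds change, the electronic energy at B3LYP-D3(BJ)/def2-SVP in the gas phase stands at 16.5 kcal/mol above the minimum at the reactant end of the path; C6-C9 is 2.45 Å long (bond order 0.12), C7-C4 is 2.38 Å long (0.14). The point at 77% of that stretch is not the path's end: its energy stands 25.8 kcal/mol above the minimum at the product end of the path. The step as a whole has a reaction energy in electronic energy between the minima at the two ends of the path at B3LYP-D3(BJ)/def2-SVP in the gas phase that comes to -9.3 kcal/mol.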